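A sceptic starts with the frontier orbitals of the two molecules in `c1coc([C:1]#[CH:3])n1.C[S:8][OH:7]>>C[S@:8]([C:1](c1ncco1)=[CH2:3])=[O:7]`. Partner A is `[CH:3]#[C:1]c1ncco1`, which bears C1 and C3, and partner B is `C[S:8][OH:7]`, which bears H7, O7 and S8. Which of the two has to supply electrons to the other, if either does? Partner A has the HOMO of partner A at -6.8 eV at B3LYP-D3(BJ)/def2-SVP and the LUMO of partner A at -1.3 eV at B3LYP-D3(BJ)/def2-SVP. Partner B has the HOMO of partner B at -6.1 eV at B3LYP-D3(BJ)/def2-SVP and the LUMO of partner B at -0.1 eV at B3LYP-D3(BJ)/def2-SVP. That leaves two pairings to compare, and the gap from the HOMO of partner B to the LUMO of partner A at B3LYP-D3(BJ)/def2-SVP, 4.8 eV, is smaller than the gap from the HOMO of partner A to the LUMO of partner B at B3LYP-D3(BJ)/def2-SVP, 6.7 eV.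

The drawing comes next. As drawn, from left to right, this step is a syn addition of a sulfenic acid to an alkyne over five centres, giving the vinyl sulfoxide. Partner A carries a five-membered ring holding oxygen and nitrogen. That ring stands on C1, and C3 carries one hydrogen at the start. On the left H7 sits on O7; on the right it sits on C3, and S8 has taken on C1. Two bonds form, C3-H7 and C1-S8, and one breaks, O7-H7. Between C3 and C1 the drawing goes from triple to double, and between S8 and O7 from single to double. Do these changes pass over a single saddle point, and how far has each come there?

Geometry is what has to be known now. The optimised saddle point has a single imaginary frequency of 333i cm-1 and lengths of 1.62 Å for C3-H7 and 2.32 Å for C1-S8 and 1.07 Å for O7-H7 at the transition state. Lengths leave open how much of each change is done. The charges are IAO charges and the bond orders are of Wiberg's kind, in the IAO basis, at B3LYP-D3(BJ)/def2-SVP. On that measure, C3-H7 has made 24% of its change in bond order at the transition state, C1-S8 has made 46% of its change in bond order, and O7-H7 has made 25% of its change in bond order. Do the two bonds to H7 move as a pair? Along the path O7-H7 and C3-H7 change together. Where on the path does this transition state stand, and how many stages are there? This is an early transition state, and the path runs in one stage.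

Which way does charge actually travel? Partner B has given up 0.25 e of charge at the transition state, and partner A has taken up 0.25 e of charge at the transition state.

What does it cost to bend each partner into shape? Unless the sentence names something else, read every energy as electronic energy at ωB97M-V/def2-TZVP on geometries from B3LYP-D3(BJ)/def2-SVP in the gas phase and every barrier as measured from the separated molecules. For the bending, though, the sentence names its own level: the electronic distortion energy of partner B at B3LYP-D3(BJ)/def2-SVP in the gas phase, 8.3 kcal/mol, is smaller than that of partner A, 17.8 kcal/mol. Against that cost stands an electronic interaction energy of -24.5 kcal/mol between the two distorted partners at the transition state at B3LYP-D3(BJ)/def2-SVP in the gas phase.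

How high is the climb, then? The calculation arrives at a 7.5 kcal/mol barrier in electronic energy above the separated molecules at ωB97M-V/def2-TZVP//B3LYP-D3(BJ)/def2-SVP in the gas phase. And where does the step end? Its far side lies at a -36.7 kcal/mol reaction energy in electronic energy between the separate, relaxed molecules of the two sides at ωB97M-V/def2-TZVP//B3LYP-D3(BJ)/def2-SVP in the gas phase.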